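Which bonds have to be made and broken in `CN1[CH2:3][CH:2]=[C:7](c2cccc(C#N)c2)[CH2:5]1>>Cn1[cH:3][cH:2][c:7](-c2cccc(C#N)c2)[cH:5]1.[H][H]`? As drawn, from left to right, this step is a loss of dihydrogen from a five-membered ring (a 1,4-elimination across the ring). You make one bond, H3-H5, and you break two, H3-C3 and C5-H5. What stands on the left? One molecule, a five-membered ring of four carbons and one nitrogen; the nitrogen carries a methyl group, and C7 carries a phenyl ring with a cyano group in the meta position. Which carbons give up a hydrogen? C3 and C5, the two methylene carbons of the ring. C3 holds H3 and one unnamed hydrogen, C5 holds H5 and one unnamed hydrogen, and each carbon keeps its unnamed hydrogen on the right. Are the two reacting carbons alike? As drawn, they are not: C3 is bonded to C2, which bears a hydrogen, and C5 is bonded to C7, which bears the substituted phenyl ring. What becomes of the double bond of the ring? C2-C7 drops to a single bond. C3-C2 rises to a double bond, and C7-C5 rises to a double bond. What stands on the right? Two molecules: dihydrogen, made of H3 and H5, and a pyrrole. Throughout this class one molecule becomes two; each reaction energy is the difference between the separate, relaxed molecules of the two sides: what the product side has, less what the reactant side has; geometries, harmonic frequencies and energies are all computed at B3LYP-D3(BJ)/def2-SVP in the gas phase; each species counts as an ideal gas at 1 atm, 298.15 K. A correction of -14.8 kcal/mol leads from this step's reaction energy of 3.9 kcal/mol in electronic energy to -10.9 kcal/mol in free energy. The entropy term alone comes to -9.0 kcal/mol: two molecules move and turn freely where one did, and what was vibration is now free motion; zero-point energy and thermal enthalpy make up the other -5.8 kcal/mol of the correction. Whatever the class, over 8,144 computed steps in which one molecule becomes two, the largest with 24 non-hydrogen atoms, -15.1 kcal/mol is the median correction, and from -17.1 kcal/mol to -13.3 kcal/mol lie four in five; so a step of no known class is estimated by its electronic reaction energy less 15.1 kcal/mol, with 2.0 kcal/mol as the margin. That margin comes from the steps counted, most of which lose a small molecule, and does not hold for every class: many steps that split a molecule take off about 18 kcal/mol. Set apart as this class, 210 counted steps show a median correction of -14.7 kcal/mol, with -15.8 kcal/mol to -14.0 kcal/mol for four in five; the step told here stands inside that range. The class's rule gives a further step's reaction energy in free energy as its electronic reaction energy less 14.7 kcal/mol, give or take 1.1 kcal/mol (how far that range reaches from its median); the margins told here describe the correction's spread, not the reaction energy's accuracy. Here the rule by the count of molecules yields -11.2 kcal/mol and the calculation -10.9 kcal/mol: a gap of 0.3 kcal/mol, inside that rule's margin of 2.0 kcal/mol. Worked with the class's median, 3.9 kcal/mol less 14.7 kcal/mol comes to -10.8 kcal/mol, 0.1 kcal/mol from the computed -10.9 kcal/mol, inside the class's margin of 1.1 kcal/mol; of the two the class's rule lands nearer.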